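Which groups sit on or next to the reacting atoms in `C[N-:3][N+:7]#[C:6]C(F)(F)F.COC[CH:1]=[CH2:2]>>COC[C@@H:1]1[C:6](C(F)(F)F)=[N:7][N:3](C)[CH2:2]1`? The fluorinated reactant is a chain of three reacting atoms, C6, N7 and N3. C6 bears a trifluoromethyl group and N3 bears a methyl group, while N7 has no substituent at all. The formal charges are drawn as plus on N7 and minus on N3, and C6-N7 is drawn as a triple bond. In the ether, C1 and C2 are the two ends of a carbon-carbon double bond. C1 bears a hydrogen and a methoxymethyl group, and C2 is a methylene end.

Which ends join? The product as drawn has C6 bonded to C1 and N3 bonded to C2, so C6-C1 forms and N3-C2 forms. These are the two new bonds of the step, and both ends of each partner are used.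

What ring results? The drawn product holds a ring of five atoms, running C1, C6, N7, N3, C2 and back to C1. At the transition state the reacting atoms form a ring of five atoms as well.

What becomes of the rest of the drawing? The formal charges are gone from the product. C6 keeps its trifluoromethyl group and now stands in a double bond to N7. N3 has three single bonds, to its methyl group, to N7 and to C2. C1 has become a stereocentre, and its methoxymethyl group stands on the ring atom next to C6. C2 is a ring methylene between C1 and N3.

How high is the barrier of this step, and how far does that figure shift from one setting to another?

Each number in a solvent rests on single points at the gas-phase geometries, in electronic energy at B3LYP-D3(BJ)/def2-SVP, and is set against the gas phase; the barrier is counted from the complex of the two partners; up to 0.5 kcal/mol counts as about the same.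

For this step the calculation gives a barrier of 7.1 kcal/mol in the gas phase.

For acetonitrile, the conductor-like model raises the barrier by 1.1 kcal/mol; SMD raises it by 1.2 kcal/mol.

For toluene, the conductor-like model raises the barrier by 0.6 kcal/mol; SMD raises it by 0.8 kcal/mol.

Acetonitrile and toluene leave the barrier about where the other does, 0.5 kcal/mol apart, both in the conductor-like model.

Charges are IAO charges.

The labelled atoms are C1 and C2 of the ether and C6, N7 and N3 of the fluorinated reactant; C6-C1 and N3-C2 form, C6-N7 drops to a double bond, and C1-C2 drops to a single bond.

Signs aside, the labelled atoms bear 0.17 e less charge at the transition state than at the reactant end of the path.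

Take 100 steps computed alike whose labelled atoms bear over 0.10 e less charge, signs aside, at the transition state: acetonitrile in the conductor-like model lowers the barrier in 31 of them, leaves it about the same in 36 and raises it in 33; this step is among the 33 with the higher barrier; in SMD acetonitrile raises this step's barrier.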